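Which bonds change in `C[C:2](=[O:9])[C:6](O)(O)[C:7](=O)O>>C[C:2]([O:9][C:7](=O)O)=[C:6](O)O`, and what barrier belongs to this step?

As drawn, C2 is a ketone carbon: it carries a methyl group and is doubly bonded to O9. Its neighbour C6 carries two hydroxyl groups, which makes it the carbon of a geminal diol, and it is bonded to C2 on one side and to C7 on the other. C7 is the carbon of a carboxylic acid group, with its own doubly bonded oxygen and its own hydroxyl group.

A class means here the same pattern of bonds that form, break or change their order, between the same elements; its members are steps of two public data sets, computed anew.

The reactant `C[C:2](=[O:9])[C:6](O)(O)[C:7](=O)O` is a chain of four carbons: the methyl carbon, C2, C6 and C7. The reacting atoms are C2, O9, C6 and C7. No hydrogen is among them, and every hydrogen stands on the same atom on both sides of the reaction as drawn. The two sides hold the same atoms, so the step is an isomerisation. The carboxylic acid group changes its point of attachment from carbon to oxygen: C6-C7 breaks, and the new bond C7-O9 forms. In the same step, C2-O9 drops to a single bond, and C6-C2 rises to a double bond. At the transition state, the reacting atoms form a ring of four atoms.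

The product `C[C:2]([O:9][C:7](=O)O)=[C:6](O)O` has a new carbon-carbon double bond, with the methyl group and O9 on C2 and the two hydroxyl groups on C6. O9 is new as a bridge between C2 and C7. C7 now bears three oxygens, which makes it the carbon of a carbonate group, and no carbon is bonded to it.

Electronic energies in the gas phase, barriers from the minimum at the reactant end of the path; both levels on geometries from B3LYP-D3(BJ)/def2-SVP. Between B3LYP/def2-SVP and B3LYP-D3(BJ)/def2-SVP this step's barrier moves by +0.7 kcal/mol: from 61.6 kcal/mol to 62.3 kcal/mol. For that change the class's median is +0.3 kcal/mol over 241 steps computed alike; eight of ten lie between -0.4 kcal/mol and +0.7 kcal/mol; this step lies at the upper edge of that span. The class's median move, +0.3 kcal/mol, is small: what counts on a next step of this class computed alike is the allowance: the barrier at B3LYP/def2-SVP with the median added came within 0.7 kcal/mol of the barrier at B3LYP-D3(BJ)/def2-SVP in eight of ten or more of these steps. On this step itself 61.6 kcal/mol with the median added gives 61.9 kcal/mol, 0.4 kcal/mol from the 62.3 kcal/mol at B3LYP-D3(BJ)/def2-SVP: within that allowance; without the median added the miss is 0.7 kcal/mol; this step is itself among the 241 steps counted.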